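The bonds to be made in `Brc1ccc([C:6]([CH:5]=[C:2]=[O:7])=[O:3])cc1.C[C:10]#[CH:9]>>C[c:10]1[c:2](=[O:7])[cH:5][c:6](-c2ccc(Br)cc2)[o:3][cH:9]1` are O3-C9 and C2-C10; no bond has to break outright, and the remaining changes are changes of bond order. On the left stand an acylketene and propyne. In the acylketene `[O:7]=[C:2]=[CH:5][C:6](=[O:3])c1ccc(Br)cc1`, a bromophenyl group is attached to the carbonyl carbon C6, which carries O3. C6 is joined to C5, a carbon bearing one hydrogen, and C5 is doubly bonded to the ketene carbon C2, which carries O7. In propyne `[CH:9]#[C:10]C`, the terminal carbon C9 bears a hydrogen, the inner carbon C10 bears the methyl group, and a triple bond joins the two. The product `C[c:10]1[cH:9][o:3][c:6](-c2ccc(Br)cc2)[cH:5][c:2]1=[O:7]` is a pyranone with a six-membered ring. Four ring atoms, O3, C6, C5 and C2, come from the acylketene and two, C9 and C10, from propyne. Reading around the ring from O3, there is C6 with the bromophenyl group, C5 with its hydrogen, C2 with O7 outside the ring as a carbonyl group, C10 with the methyl group, C9 with its hydrogen, and then O3 again. The orientation of the alkyne can be read from this drawing: the terminal carbon C9 ends on oxygen, and the methyl-bearing C10 ends on the ketene carbon. C9-C10 drops to a double bond. O3-C6 and C5-C2 each drop to a single bond, and C6-C5 rises to a double bond. O7-C2 is drawn double on both sides, so the drawing alone shows no change there. In the product, C2 has one double bond, to O7, and single bonds to C5 and C10, and the ring holds two carbon-carbon double bonds, C6-C5 and C9-C10. What remains is the height of the barrier for this one step.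

Energies are electronic, at B3LYP-D3(BJ)/def2-SVP; the barrier is counted from the complex of the two partners; each number in a solvent rests on single points at the gas-phase geometries and is set against the gas phase; 0.5 kcal/mol or less counts as about the same. For this step the calculation finds a barrier of 21.2 kcal/mol in the gas phase. For acetonitrile, the conductor-like model raises the barrier by 2.3 kcal/mol; SMD raises it by 2.5 kcal/mol. For toluene, the conductor-like model raises the barrier by 1.2 kcal/mol; SMD raises it by 1.3 kcal/mol. In the conductor-like model the barrier comes out 1.1 kcal/mol higher in acetonitrile than in toluene. Charges are IAO charges. The labelled atoms are O3, C6, C5, C2 and O7 of the acylketene and C9 and C10 of propyne; at them O3-C9 and C2-C10 form, O3-C6 and C5-C2 drop to single bonds, C9-C10 drops to a double bond, and C6-C5 rises to a double bond. At the transition state the labelled atoms bear 0.20 e less charge, signs aside, than at the reactant end of the path. In every 100 steps computed alike whose labelled atoms bear over 0.10 e less charge, signs aside, at the transition state, acetonitrile in the conductor-like model lowers the barrier in 31, raises it in 34 and leaves it about the same in 35: this step belongs to the 34 with the higher barrier; in SMD acetonitrile raises this step's barrier.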